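Pair to keep straight: the 4-acetylphenyl member `CC(=O)c1ccc([C@@:5]2(C(F)(F)F)[CH2:9][C:1](=O)[O:3]2)cc1>>CC(=O)c1ccc([C:5](C(F)(F)F)=[O:3])cc1.O=[C:1]=[CH2:9]` and the trifluoroacetyl member `O=C(C(F)(F)F)[C@:5]1(C(F)(F)F)[CH2:9][C:1](=O)[O:3]1>>O=[C:1]=[CH2:9].O=C(C(F)(F)F)[C:5](C(F)(F)F)=[O:3]`.

The pair shown is made of two reactions of a single class: from left to right as drawn, a [2+2] cycloreversion of a beta-lactone to a ketene and a carbonyl compound each time.

Same in both: the left-hand side is one molecule with a four-membered lactone ring, and a trifluoromethyl group sits on the ring carbon C5. Its ring atoms in order are C5, C9, C1 and O3, with O3 bonded to C5. C1 is the lactone carbonyl carbon, C9 the ring's methylene carbon, O3 the ring oxygen. The right-hand side is two separate molecules each time. One is ketene, the same molecule in both reactions, holding C1 and C9. The other holds C5 and O3 as a ketone carbonyl group. What is gone: C9-C5 and O3-C1 both break. What the right-hand side has in their place: C9-C1 rises to a double bond, and C5-O3 rises to a double bond.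

The one changed group is the remaining substituent on C5, directly on an atom whose bonds change, on both sides of the arrow. In the 4-acetylphenyl member, C5 carries a benzene ring through one of its carbons, and the acetyl group stands para to that carbon, further off from C5. On the right-hand side that benzene ring is bonded to the carbonyl carbon C5, in an aryl trifluoromethyl ketone. In the trifluoroacetyl member, C5 carries the carbonyl carbon of the trifluoroacetyl group, with that carbonyl group right next to C5. On the right-hand side that carbon is still bonded to C5, now a carbonyl carbon itself: two carbonyl groups directly joined, each carbon bearing a trifluoromethyl group.

Only the medium changes; the reaction energies stay electronic and at B3LYP-D3(BJ)/def2-SVP; one definition serves both members: right-hand side less left-hand side, taken between the separate, relaxed molecules of the two sides; which member has the lower, that is the more negative, reaction energy is said only for differences above 1.0 kcal/mol; the four numbers rest on the structures optimised in the gas phase.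

In the gas phase, 31.3 kcal/mol is computed as the reaction energy of the 4-acetylphenyl member, 37.5 kcal/mol as that of the trifluoroacetyl member: a difference of 6.2 kcal/mol, and the 4-acetylphenyl member lies lower.

For the reaction energy in a conductor-like polarizable continuum model of acetonitrile the calculation returns 32.1 kcal/mol for the 4-acetylphenyl member and 38.3 kcal/mol for the trifluoroacetyl member; the two differ by 6.2 kcal/mol, with the 4-acetylphenyl member the lower.

Subtracting the 4-acetylphenyl member's reaction energy from the trifluoroacetyl member's gives the energy of a formal exchange: the trifluoroacetyl member's reaction forwards, the 4-acetylphenyl member's backwards.

On going from the gas phase to the conductor-like model of acetonitrile the reaction energy of the 4-acetylphenyl member shifts by +0.8 kcal/mol, the one of the trifluoroacetyl member by +0.8 kcal/mol; the difference is +6.2 kcal/mol both times: unchanged to the tenth.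

For 170 pairs from 138 reactions of the class, a pair's difference changes by a median of 0.5 kcal/mol, against 0.4 kcal/mol for a reaction energy alone, both as sizes; in eight pairs out of ten the change is 1.0 kcal/mol or less; a lower member is named in the gas phase in 136 pairs; in the conductor-like model of acetonitrile that member stays lower in 129, gives way in none, and the call is too close in 7; that count includes this pair.

If a further pair from the class is to be judged, the difference in the gas phase serves as the estimate in the conductor-like model of acetonitrile, to within 1.0 kcal/mol eight times out of ten; in 129 of the 136 ranked pairs the lower member stays the same; single reaction energies are shifted no more than differences in this class: 0.4 kcal/mol against 0.5 kcal/mol in the median; the counts compare one setting with the other and give no verdict on the continuum model.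

The rule holds exactly here: the difference is the same to the tenth at both settings; the ranking is the same both times: the 4-acetylphenyl member lies lower in the gas phase and in the conductor-like model of acetonitrile.

How often such an estimate holds was counted on some computed cases of the class; for further cases it may hold less often.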